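The labels of `CCC[CH2:8][OH:3].FC(F)(F)[C:1](c1ccoc1)=[O:2]>>CCC[CH:8]=[O:3].FC(F)(F)[C@@H:1](c1ccoc1)[OH:2]` name what has to change: H8-C1 and H3-O2 form, H8-C8 and O3-H3 break. As drawn, from left to right, this step is an uncatalysed transfer of two hydrogens from an alcohol to a carbonyl group. H8 travels from C8 to C1, and H3 travels from O3 to O2. C8-O3 rises to a double bond, and C1-O2 drops to a single bond. C8 ends up as the carbonyl carbon of `CCC[CH:8]=[O:3]`. C1, which carries the trifluoromethyl group and the furan ring, ends up bearing the former H8 in `O[C@H](c1ccoc1)C(F)(F)F`.

How high is the saddle point on this route? From which zero is that height counted? How far does the figure move when the level changes and the geometries stay fixed? Any figure needs its convention first: unless the sentence names something else, read every energy as electronic energy at ωB97M-V/def2-TZVP on geometries from B3LYP-D3(BJ)/def2-SVP in the gas phase and every barrier as measured from the separated molecules. On that footing, the saddle point carries a barrier that comes to 25.3 kcal/mol above the separated molecules, in electronic energy at ωB97M-V/def2-TZVP//B3LYP-D3(BJ)/def2-SVP in the gas phase.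

The two molecules also have a second possible zero, the complex that they form, which is a minimum at the reactant end of the path. Held against that minimum, the same saddle point carries a barrier that comes to 31.2 kcal/mol above the complex of the two partners, in electronic energy at ωB97M-V/def2-TZVP//B3LYP-D3(BJ)/def2-SVP in the gas phase. The distance between the two zeros can also be read at the level that produced the geometries. Counted from the complex of the two partners the barrier in electronic energy at B3LYP-D3(BJ)/def2-SVP in the gas phase is 8.8 kcal/mol higher than counted from the separated molecules. The depth of the complex is no sharp number here: in a double-zeta basis close partners borrow each other's basis functions, and that lowers both the complex and the transition state by a few kcal/mol against the separated molecules.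

The level of theory is the next thing to vary. What does each level make of one and the same set of structures? With the saddle point and the minima on both sides kept as optimised at B3LYP-D3(BJ)/def2-SVP, the barrier in electronic energy above the separated molecules in the gas phase comes to 17.0 kcal/mol at B3LYP-D3(BJ)/def2-SVP, 24.6 kcal/mol at M06-2X/def2-TZVP, 14.5 kcal/mol at PBE0-D3(BJ)/def2-SVP, 19.5 kcal/mol at ωB97X-D/def2-SVP and 25.3 kcal/mol at ωB97M-V/def2-TZVP. Each shift can then be read against the level of the geometries, beginning with the two levels that keep its basis set. Set against B3LYP-D3(BJ)/def2-SVP, PBE0-D3(BJ)/def2-SVP//B3LYP-D3(BJ)/def2-SVP lowers the barrier, counted from the separated molecules, by 2.5 kcal/mol; both barriers are in electronic energy in the gas phase. Set against B3LYP-D3(BJ)/def2-SVP, ωB97X-D/def2-SVP//B3LYP-D3(BJ)/def2-SVP raises the barrier, counted from the separated molecules, by 2.5 kcal/mol; both barriers are in electronic energy in the gas phase. The remaining comparison concerns a level with a different functional and a different basis set. Set against B3LYP-D3(BJ)/def2-SVP, M06-2X/def2-TZVP//B3LYP-D3(BJ)/def2-SVP raises the barrier, counted from the separated molecules, by 7.6 kcal/mol; both barriers are in electronic energy in the gas phase.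

Where does the step lead once H8 and H3 have arrived? The path shows a reaction energy of -5.3 kcal/mol between the minima at the two ends of the path, in electronic energy at B3LYP-D3(BJ)/def2-SVP in the gas phase. The step has a reaction energy of -6.2 kcal/mol between the minima at the two ends of the path, in electronic energy at ωB97M-V/def2-TZVP//B3LYP-D3(BJ)/def2-SVP in the gas phase.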